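The groups at the four reacting carbons can be read from the reaction as drawn: `O=[C:3]=[CH2:2].C[C:5](F)=[C:4]=O>>C[C@@:5]1(F)[C:3](=O)[CH2:2][C:4]1=O`. As drawn, from left to right, this step is a [2+2] cycloaddition of two ketenes to a cyclobutane-1,3-dione. The left-hand molecule, `[CH2:2]=[C:3]=O`, is the unsubstituted ketene: its central carbon C3 is doubly bonded to oxygen on one side and to C2 on the other, and C2 is a methylene end carrying two hydrogens. The other molecule, `C[C:5](F)=[C:4]=O`, is also a ketene, with C4 as its central carbon, doubly bonded to oxygen and to C5. C5 is the end carbon of this molecule; it carries a methyl group and a fluorine atom and has no hydrogen. Neither molecule has a ring or a formal charge as drawn. Each therefore brings one central carbon and one end carbon to the reaction, and the pairing is crossed: the end carbon of each molecule bonds to the central carbon of the other. C2 forms a new bond to C4, and C3 forms a new bond to C5. Two bonds form, both between carbons, and no bond breaks in the drawn structures. C2-C3 drops to a single bond, and C5-C4 drops to a single bond. Every atom of both molecules is retained in the single product, `C[C:5]1(F)[C:3](=O)[CH2:2][C:4]1=O`. New in it is a four-membered ring in which C3 and C4 are ketone carbons, each still doubly bonded to its oxygen; they are linked on one side through C2, which keeps its two hydrogens, and on the other through C5, now a saturated ring carbon bearing the methyl group and the fluorine atom.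

Counted from the separated molecules; in this class two molecules meet at the saddle point; all at B3LYP-D3(BJ)/def2-SVP, geometries and harmonic frequencies too, as ideal gases at 298.15 K and 1 atm each. A Gibbs free energy of activation adds to the electronic barrier the changes in zero-point energy, thermal enthalpy and, times minus the temperature, entropy. A correction of +13.5 kcal/mol leads from 4.4 kcal/mol in electronic energy to 17.9 kcal/mol in free energy. The entropy term alone comes to +12.6 kcal/mol: at the saddle point two molecules move as one unit, and free motion has turned into vibration. 99 reactions counted for the class: a median correction of +13.8 kcal/mol, four in five between +12.9 kcal/mol and +14.7 kcal/mol; here it lies inside that range. Among these reactions a correction of +13.8 kcal/mol brought the electronic barrier to the one in free energy, within a margin of 0.9 kcal/mol, in at least four cases in five. Here: 4.4 kcal/mol plus 13.8 kcal/mol makes 18.2 kcal/mol, against 17.9 kcal/mol computed: 0.3 kcal/mol apart, inside the margin.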